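Take the groups on the reacting atoms as they stand in the drawing: `c1coc([C:3]([CH:7]=[CH2:4])=[O:8])c1.C1C[CH:9]=[CH:6]1>>c1coc([C:3]2=[CH:7][CH2:4][C@H:6]3CC[C@H:9]3[O:8]2)c1`. The step drawn here, read from left to right, is a hetero-Diels-Alder reaction of a heterodiene with an alkene.

What sits where? In `c1coc([C:3]([CH:7]=[CH2:4])=[O:8])c1` the carbonyl carbon C3 is double-bonded to O8 and carries a furan ring, attached through the ring carbon beside the furan oxygen. C3 also bears C7, and C7 is double-bonded to the methylene end C4, so O8, C3, C7 and C4 make up the heterodiene. C7 bears one hydrogen and C4 bears two. The alkene is cyclobutene, `C1C[CH:9]=[CH:6]1`: C6 and C9 are its double-bonded carbons, each with one hydrogen and each joined to a methylene group of the four-membered ring. Neither carbon carries a further substituent.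

Which bonds change? Two bonds form: C4-C6 joins the methylene end of the heterodiene to one alkene carbon, and O8-C9 joins the carbonyl oxygen to the other. C3-O8 drops to a single bond, C4-C7 drops to a single bond, C6-C9 drops to a single bond, and C3-C7 rises to a double bond. At the transition state, which is exo, the reacting atoms form a ring of six atoms.

And what is new in the product, `[CH:7]1=[C:3](c2ccco2)[O:8][C@@H:9]2CC[C@@H:6]2[CH2:4]1`? It holds a new six-membered ring with O8 in it, and this ring shares C6-C9 with the four-membered ring. C3 keeps the furan ring and now bears O8 by a single bond, C9 now bears O8, and C6 now bears C4.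

Electronic energies in the gas phase, barriers from the separated molecules; both levels on geometries from B3LYP-D3(BJ)/def2-SVP. This step's barrier is 14.2 kcal/mol at B3LYP-D3(BJ)/def2-SVP and 20.3 kcal/mol at ωB97M-V/def2-TZVP: it moves by +6.1 kcal/mol. The 153 steps of its class computed alike show +7.1 kcal/mol in the median for that change, eight of ten between +6.2 kcal/mol and +8.0 kcal/mol: this step lies under the lower end of that span. For a next step of this class computed alike: add the class's median to the barrier at B3LYP-D3(BJ)/def2-SVP and allow for 0.9 kcal/mol: so near the sum came to the barrier at ωB97M-V/def2-TZVP in eight of ten or more of these steps. Tried on this step: 21.3 kcal/mol expected, 20.3 kcal/mol found at ωB97M-V/def2-TZVP: off by 1.0 kcal/mol, outside the allowance.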